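The 2-fluorophenyl member is drawn as `C[C:6]([O:7][C@@H:9](c1ccccc1F)[CH:1]=[CH2:3])=[CH2:4]>>C[C:6](=[O:7])[CH2:4][CH2:3]/[CH:1]=[CH:9]\c1ccccc1F`, and the 2-furyl member as `C[C:6]([O:7][C@@H:9](c1ccco1)[CH:1]=[CH2:3])=[CH2:4]>>C[C:6](=[O:7])[CH2:4][CH2:3]/[CH:1]=[CH:9]\c1ccco1`. In both, C9 carries O7, the alkene carbon C1 and one hydrogen. C6 carries O7, a methyl group and the methylene end C4. The two reactions differ only in the ring on C9, which is the 2-fluorophenyl group in one and the 2-furyl group in the other. Across the step, O7-C9 breaks and C4-C3 forms. C6-O7 rises to a double bond, and C9-C1 rises to a double bond. C4-C6 drops to a single bond, and C1-C3 drops to a single bond. The varied group therefore stands on an atom that loses a bond.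

What should such a group do to the step? From these structures one would expect the carbon-oxygen bond to run ahead of the new carbon-carbon bond, with partial positive charge on C9. The forecaster reasoned that a group donating electron density into that centre should lower the barrier. Conjugation with the developing double bond should help as well. The forecaster judged the 2-furyl group a strong donor through the lone pair of its ring oxygen. The forecaster thought the 2-fluorophenyl group a weaker donor, with its ortho fluorine working against the benzylic stabilisation. The forecaster concluded that the 2-furyl member would have the lower barrier by a clear gap.

Here the level is ωB97M-V/def2-TZVP//B3LYP-D3(BJ)/def2-SVP in the gas phase, energies are told in electronic energy and a barrier is measured from the reactant at its lowest located minimum, save where something else is named. Now the order of the two members. The blind forecast that the 2-furyl member would have the lower barrier holds: the barrier in electronic energy above the reactant at its lowest located minimum at ωB97M-V/def2-TZVP//B3LYP-D3(BJ)/def2-SVP in the gas phase for the 2-fluorophenyl member, 34.5 kcal/mol, is higher than that for the 2-furyl member, 30.6 kcal/mol. On the size of the gap, the blind forecast of 2.0 kcal/mol for the gap by which the 2-furyl member would lie below the other, both barriers taken in electronic energy above the reactant at its lowest located minimum at ωB97M-V/def2-TZVP//B3LYP-D3(BJ)/def2-SVP in the gas phase, came out 1.9 kcal/mol too small, which counts as a hit. Between the members, the barrier in electronic energy above the reactant at its lowest located minimum at ωB97M-V/def2-TZVP//B3LYP-D3(BJ)/def2-SVP in the gas phase of the 2-fluorophenyl member lies 3.9 kcal/mol above that of the 2-furyl member.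

What do the two saddle points look like? In each member the reacting atoms form a ring of six atoms, in the chair shape. Bond orders are Wiberg bond orders in the IAO basis, at B3LYP-D3(BJ)/def2-SVP. The varied group stands on C9. The bond to ask about next is O7-C9, and then its partner C4-C3. At the transition state of the 2-fluorophenyl member, O7-C9 is further along than C4-C3, and at the transition state of the 2-furyl member, C4-C3 is less advanced than O7-C9. Set side by side, the two members are about the same in the mean share of their change in bond order that the two forming and breaking bonds have made, the share of its change in bond order that C4-C3 has made and the share of its change in bond order that O7-C9 has made, all at the transition state.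

How evenly do the two bonds change in each member? The synchronicity at the transition state of the 2-furyl member, 0.57, is smaller than that at the transition state of the 2-fluorophenyl member, 0.63. And where on the path does the saddle point stand? In the calculation, the transition state is early in both members.

Where does the step end? The reaction energy in electronic energy between the reactant and the product, each at its lowest located minimum at ωB97M-V/def2-TZVP//B3LYP-D3(BJ)/def2-SVP in the gas phase for the 2-furyl member, -24.1 kcal/mol, is lower than that for the 2-fluorophenyl member, -20.5 kcal/mol.

One pair of barriers remains, taken on the geometries' own footing. The barrier in electronic energy above the reactant at its lowest located minimum at B3LYP-D3(BJ)/def2-SVP in the gas phase for the 2-furyl member, 21.8 kcal/mol, is lower than that for the 2-fluorophenyl member, 27.2 kcal/mol.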